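`c1c(ccc(c1)[O:1][C@@H:7]1[O:3][C@H:10]([CH2:4]OC(=O)C)[C@H:2]([OH:11])[C@@H:8]([C@H:5]1[O:6]C(C)=O)[O:9]C(C)=O)[N+](=O)[O-]`

An acetoxymethyl group, built on C4, hangs from C10; a free hydroxyl, O11, sits on C2; acetate esters hold O9 on C8 and O6 on C5; and a para-nitrophenoxy group, attached through O1, joins C7, the ring carbon that also carries O3. These groups surround the ring of `c1c(ccc(c1)[O:1][C@@H:7]1[O:3][C@H:10]([CH2:4]OC(=O)C)[C@H:2]([OH:11])[C@@H:8]([C@H:5]1[O:6]C(C)=O)[O:9]C(C)=O)[N+](=O)[O-]`. The step is a tetrahydropyran ring leaving its chair. The atoms C10-C2-C8-C5-C7-O3 fold as a unit while every bond stays intact, and the substituents ride along on them. The geometries and energies were computed with a neural network potential named OrbMol v2. The drawing gives the configuration at each stereocentre and leaves the shape of the ring open. Which substituents stand axial in the starting chair? Must a chair with an axial substituent be the lower of the ring's chairs? What form does the ring reach, and what does the passage cost in energy? The chair is the one in which C4 on C10 is equatorial, O11 on C2 is axial, O9 on C8 is equatorial, O6 on C5 is equatorial and O1 on C7 is equatorial. A chair with an axial group need not be the lower of the ring's two chairs. The two minima are a chair and a boat-like form. The ring's puckering amplitude is 0.56 Å in the chair, 0.52 Å at the top and 0.69 Å in the boat-like form. The potential aims to copy ωB97M-V in def2-TZVPD. The energies that follow trace the ring along this path. The zero is the first minimum, with gas-phase electronic energy. The passage out of the chair crosses a 6.4 kcal/mol barrier. The barrier belongs to a single initial conformer. The end lies 2.2 kcal/mol above the start, and the boat-like form faces a return barrier of 4.2 kcal/mol. Other ways out of this chair, and the other chair, were not computed.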